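Here is the drawing I start from: `COc1cc[n:6][c:8]([N:7]=[N+:1]=[N-:2])c1>>COc1cc[n:6]2[c:8](c1)[n:7][n:1][n:2]2`. As drawn, from left to right, this step is an azide-tetrazole ring closure.

On the left sits `COc1cc[n:6][c:8]([N:7]=[N+:1]=[N-:2])c1`, a pyridine with two groups on it. The azide group hangs on C8, the ring carbon right beside the ring nitrogen N6, and a methoxy group stands on the ring carbon across from N6. N6 itself carries no group: it has its two ring bonds and nothing else. The azide is a chain of three nitrogens, with N7 bonded to C8, N1 in the middle with a formal plus charge, and N2 at the free end with a formal minus charge. On the right sits `COc1cc[n:6]2[n:2][n:1][n:7][c:8]2c1`, a bicycle in which the six-membered ring shares the N6 and C8 edge with a new five-membered ring made of N6, N2, N1, N7 and C8. The one new bond is N6-N2, which forms between the ring nitrogen and the free end of the azide. No bond is lost. C8-N7 gains double-bond character, and N7-N1 loses some. N6 ends up with three bonds, all of them in rings, N2 has two ring neighbours, and the right-hand drawing carries no formal charges.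

All energies are electronic energies in the gas phase; a reaction energy is the difference between the reactant and the product, each at its lowest located minimum; one set of geometries, optimised at B3LYP-D3(BJ)/def2-SVP, serves both levels. At B3LYP/def2-SVP this step's reaction energy is 2.1 kcal/mol; at B3LYP-D3(BJ)/def2-SVP it is 1.4 kcal/mol: the reaction energy shifts by -0.7 kcal/mol. For this class (401 counted steps), shifts run from -1.2 kcal/mol to -0.3 kcal/mol in eight cases of ten, with a median of -0.8 kcal/mol; this step, one of those counted, lies inside that span. On a further step of the class, take 0.8 kcal/mol off its reaction energy at B3LYP/def2-SVP to estimate the one at B3LYP-D3(BJ)/def2-SVP; 0.5 kcal/mol is the margin (how far that span reaches from its median); the margin tells how well the one level can stand in for the other in this class, not how accurate either is. Applied to this step, the rule turns 2.1 kcal/mol into 1.3 kcal/mol (less 0.8 kcal/mol), against 1.4 kcal/mol at B3LYP-D3(BJ)/def2-SVP, 0.1 kcal/mol away, inside the margin. For steps of this kind the more reliable ωB97M-V/def2-TZVP puts the reaction energy about 6 kcal/mol lower than B3LYP-D3(BJ)/def2-SVP does, which would make it about -5 kcal/mol for this step. In electronic energy the step is therefore downhill, not uphill.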